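Which bonds have to be made and broken between the labelled atoms of `C[C:3](=[O:4])[C:10](C1CCC1)=[C:8]=[O:1].C[C:2]#[CH:7]>>C[c:3]1[o:4][c:2](C)[cH:7][c:8](=[O:1])[c:10]1C1CCC1`?

The step drawn here, read from left to right, is a [4+2] cycloaddition of an alpha-oxoketene with an alkyne to a 4H-pyran-4-one.

What is each molecule? `C[C:3](=[O:4])[C:10](=[C:8]=[O:1])C1CCC1` is the alpha-oxoketene. Its carbon C10 carries a cyclobutyl ring of four carbons and is double-bonded to C8, which in turn is double-bonded to O1. C10 also holds C3, a ketone carbon with a methyl group and a double bond to O4. `[CH:7]#[C:2]C` is the alkyne: C2-C7 is a triple bond, with a methyl group on C2 and a hydrogen on C7.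

Which atoms of the two molecules meet? Two bonds form, O4-C2 and C8-C7. The ketone oxygen O4 joins the alkyne carbon that bears the methyl group, and the ketene carbon C8 joins the alkyne carbon that bears the hydrogen. As drawn, no bond breaks.

What becomes of the bonds between the atoms that are already joined? O4-C3 drops to a single bond. C10-C8 drops to a single bond as well. C3-C10, a single bond in the alpha-oxoketene, rises to a double bond. C2-C7 goes from a triple bond to a double bond.

What is new in the product? `C[c:2]1[cH:7][c:8](=[O:1])[c:10](C2CCC2)[c:3](C)[o:4]1` has a six-membered ring, closed by the two new bonds: four of its atoms, O4, C3, C10 and C8, come from the alpha-oxoketene, and two, C2 and C7, from the alkyne.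

What does each ring atom now bear? O4 is the ring oxygen, flanked by C2 and C3, each with its methyl group. C8 bears O1 as a carbonyl oxygen, C10 bears the cyclobutyl ring, and C7 bears its hydrogen.

Both barriers count from the separated molecules, at B3LYP-D3(BJ)/def2-SVP, with geometries and harmonic frequencies of that level, as ideal gases at 298.15 K and 1 atm each; in this class two molecules meet at the saddle point.

The Gibbs free energy of activation is the electronic barrier plus the changes in zero-point energy and thermal enthalpy, plus the entropy term, which is minus the temperature times the change in entropy.

In electronic energy 15.8 kcal/mol, in free energy 28.4 kcal/mol: this reaction's correction comes to +12.6 kcal/mol.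

The entropy term alone comes to +12.4 kcal/mol: at the saddle point two molecules move as one unit, and free motion has turned into vibration.

239 reactions counted for the class: a median correction of +12.7 kcal/mol, four in five between +11.4 kcal/mol and +13.9 kcal/mol; here it lies inside that range.

A margin of 1.3 kcal/mol around the electronic barrier plus 12.7 kcal/mol took in at least four in five of these reactions: keep it for a further reaction.

15.8 kcal/mol plus 12.7 kcal/mol makes 28.5 kcal/mol; computed: 28.4 kcal/mol; the gap, 0.1 kcal/mol, lies inside the margin.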